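`O=C1CC[N+:6](=[CH2:5])[N-:3]1.COC(=O)O[CH:2]=[CH2:8]`

Two bonds, C5-C8 and N3-C2, have to be made in `O=C1CC[N+:6](=[CH2:5])[N-:3]1.COC(=O)O[CH:2]=[CH2:8]>>COC(=O)O[C@H:2]1[N:3]2C(=O)CC[N:6]2[CH2:5][CH2:8]1`. The step drawn here, read from left to right, is a 1,3-dipolar cycloaddition of an azomethine imine to an alkene.

What does each molecule bring? The dipole is `[CH2:5]=[N+:6]1CCC(=O)[N-:3]1`, a five-membered ring of a carbonyl carbon, two methylene carbons and two adjacent nitrogens. N6 carries the positive charge and a double bond to the methylene carbon C5. N3 carries the negative charge and is bonded to the carbonyl carbon. The alkene is `[CH2:8]=[CH:2]OC(=O)OC`: C2 bears a hydrogen and, through oxygen, the methoxycarbonyloxy group, and C8 is a methylene end.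

Does any bond have to break? None is drawn as breaking. C5-N6 drops to a single bond, and C8-C2 drops to a single bond.

What is new in the product? `COC(=O)O[C@@H:2]1[CH2:8][CH2:5][N:6]2CCC(=O)[N:3]12` has a new five-membered ring of C2, N3, N6, C5 and C8, which shares both nitrogens with the ring of the dipole. C2 is now a stereocentre that carries N3 and the methoxycarbonyloxy group. N3 and N6 are neutral, each with three single bonds.

Gas phase, electronic energies, barriers from the separated molecules; the geometries come from B3LYP-D3(BJ)/def2-SVP. 2.1 kcal/mol at B3LYP-D3(BJ)/def2-SVP, 9.3 kcal/mol at ωB97M-V/def2-TZVP: this step's barrier moves by +7.2 kcal/mol between the two. The 339 steps of its class computed alike show +5.8 kcal/mol in the median for that change, eight of ten between +4.4 kcal/mol and +7.4 kcal/mol: this step lies inside that span. What carries over to a next step computed alike is the barrier at B3LYP-D3(BJ)/def2-SVP plus the class's median, with an allowance of 1.6 kcal/mol, as an estimate of the barrier at ωB97M-V/def2-TZVP: it held in eight of ten or more of these steps. If nothing is added, this step's barrier at B3LYP-D3(BJ)/def2-SVP is 7.2 kcal/mol off the one at ωB97M-V/def2-TZVP; once the median is added the distance is 1.4 kcal/mol (the sum: 7.9 kcal/mol): within the allowance. The 339 steps counted include this step.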